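The question is which bonds change between this ketene and this alkene, and what margin belongs on the barrier of the step. In `C[C:6](Cl)=[C:5]=O.C1[CH:3]=[CH:8]1>>C[C@@:6]1(Cl)[C:5](=O)[C@@H:3]2C[C@H:8]12`, C6 bears a methyl group and a chlorine atom and is doubly bonded to C5, the carbon that also carries the doubly bonded oxygen, while C3 and C8 each bear one hydrogen and are the doubly bonded pair of a three-membered ring closed by a methylene carbon. As drawn, from left to right, this step is a [2+2] cycloaddition of a ketene with an alkene to a cyclobutanone. C6-C8 forms between the chlorine-bearing carbon and one alkene carbon, and C5-C3 forms between the carbonyl carbon and the other. C6-C5 drops to a single bond, and C3-C8 drops to a single bond. The new four-membered ring of C6, C5, C3 and C8 shares C3-C8 with the three-membered ring.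

Barriers are heights above the separated molecules; the level is B3LYP-D3(BJ)/def2-SVP throughout, and the kind of energy is electronic; the structures are the gas-phase ones throughout, and a solvent model is laid on them in single-point calculations. This step has a barrier of 9.2 kcal/mol in the gas phase and one of 7.3 kcal/mol in a conductor-like polarizable continuum model of toluene; the shift with the change of medium is -1.9 kcal/mol. Taking the 79 counted steps of the class together, eight of ten shifts lie from -3.1 kcal/mol to -0.9 kcal/mol, around a median of -1.7 kcal/mol; this step belongs to those counted and lies within that span. If a further step of this class is in question, the class's rule gives that step's barrier in the conductor-like model of toluene as the one in the gas phase less 1.7 kcal/mol, in most cases within 1.4 kcal/mol (so far does the span reach from its median); the margin takes up the spread of the shift: how near a continuum model comes to a real solvent is another matter; more than half of the median shift is margin here (1.4 kcal/mol of 1.7 kcal/mol): the direction carries to a further step, the size much less so. For the step at hand, 9.2 kcal/mol less 1.7 kcal/mol gives 7.5 kcal/mol, while the conductor-like model of toluene gives 7.3 kcal/mol, a distance of 0.2 kcal/mol, inside the margin; with nothing taken off the gap would be 1.9 kcal/mol.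

How often such an estimate holds was counted on some computed cases of the class; for further cases it may hold less often.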